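The ethyl member: `CC[C:7]#[N+:5][CH-:9][C:1](C)=[O:4]>>CC[c:7]1[n:5][cH:9][c:1](C)[o:4]1`

The 1,3-dioxolan-2-yl member: `C[C:1](=[O:4])[CH-:9][N+:5]#[C:7]C1OCCO1>>C[c:1]1[o:4][c:7](C2OCCO2)[n:5][cH:9]1`

The two reactions shown share their class: either one, taken from left to right as drawn, is a ring closure of a C-acyl nitrile ylide to an oxazole.

One change separates the two drawings: the group on C7 is an ethyl group in the ethyl member and a 1,3-dioxolan-2-yl group in the 1,3-dioxolan-2-yl member. Each left-hand side is an open chain with two formal charges. C7 is triple-bonded to N5, which carries the plus charge; N5 is joined to C9, which carries one hydrogen and the minus charge; C9 is joined to the carbonyl carbon C1, with O4 as the carbonyl oxygen. Each right-hand side is a neutral oxazole, a five-membered ring. In both members C7-O4 is the new bond, and it closes the ring through C7, N5, C9, C1 and O4. No bond is lost. Within the ring, C1-O4 drops to a single bond, C7-N5 drops to a double bond and C9-C1 rises to a double bond. The changed group stands directly on C7, an atom whose bonds change, on both sides: on the left it is bonded to the triple-bonded carbon at the end of the chain, on the right to the ring carbon between N5 and O4. The ethyl group is attached through its methylene carbon, the 1,3-dioxolan-2-yl group through the carbon between its two oxygens.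

Lower means more negative or less positive, and a lower member is named only where the two differ by more than 1.0 kcal/mol; what is compared throughout is the electronic reaction energy in the gas phase; right-hand side less left-hand side, taken between the reactant and the product, each at its lowest located minimum: that is either member's reaction energy; structures are not part of the comparison: reactants and products are those optimised at B3LYP-D3(BJ)/def2-SVP for both levels.

The ethyl member has a reaction energy of -40.3 kcal/mol at B3LYP-D3(BJ)/def2-SVP, the 1,3-dioxolan-2-yl member one of -38.9 kcal/mol: the ethyl member is lower in reaction energy by 1.4 kcal/mol.

Taken at ωB97M-V/def2-TZVP, the reaction energy is -48.1 kcal/mol in the ethyl member's case and -47.0 kcal/mol in the 1,3-dioxolan-2-yl member's: the ethyl member is lower in reaction energy by 1.1 kcal/mol.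

The difference, the 1,3-dioxolan-2-yl member's reaction energy less the ethyl member's, is itself a reaction energy: that of a formal exchange, the 1,3-dioxolan-2-yl member's reaction run forwards and the ethyl member's run backwards.

The shifts from B3LYP-D3(BJ)/def2-SVP to ωB97M-V/def2-TZVP are -7.8 kcal/mol (the ethyl member) and -8.1 kcal/mol (the 1,3-dioxolan-2-yl member); with its sign, the difference is +1.4 kcal/mol before and +1.1 kcal/mol after the change, 0.3 kcal/mol apart.

The count for this class covers 40 pairs built from 41 reactions: the median sizes are 8.1 kcal/mol for the shift of a reaction energy and 0.5 kcal/mol for the change of a difference; in eight pairs out of ten the change stays at 0.9 kcal/mol or less; ranking is possible at B3LYP-D3(BJ)/def2-SVP for 29 pairs: at ωB97M-V/def2-TZVP the ranking comes out the same in 27, opposite in none, too close to call in 2; this pair is one of the pairs counted for the class.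

Looking ahead to the next pair of this class, no correction is applied: the difference at B3LYP-D3(BJ)/def2-SVP is taken over at ωB97M-V/def2-TZVP, and eight times out of ten that misses by 0.9 kcal/mol or less; in 27 of the 29 ranked pairs the lower member stays the same; for a single reaction energy the median shift is 8.1 kcal/mol: at least twice a difference's 0.5 kcal/mol; whether either level is right in itself, these counts do not say.

Carried over unchanged, this pair's difference would be off by 0.3 kcal/mol, within the 0.9 kcal/mol allowed; the ethyl member stays the lower member, at B3LYP-D3(BJ)/def2-SVP and at ωB97M-V/def2-TZVP.

How often such an estimate holds was counted on some computed cases of the class; for further cases it may hold less often.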